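Which bonds have to be made and broken, between which labelled atoms, in the step `CC(C)(C)Oc1cc[c:3](-[c:1]2[n:5][o:4][c:7](=O)[o:2]2)cn1>>CC(C)(C)Oc1cc[c:3]([N:5]=[C:1]=[O:2])cn1.O=[C:7]=[O:4]`?

As drawn, from left to right, this step is a loss of carbon dioxide from a dioxazolone to an isocyanate (the Lossen type).

One bond has to be made, C3-N5, and three have to be broken: C3-C1, N5-O4 and C7-O2. The reactant on the left joins a pyridine ring to a five-membered dioxazolone ring through a single carbon-carbon bond, and the pyridine ring also bears a tert-butoxy group. C3 is the pyridine carbon of that link and C1 the dioxazolone carbon. Within the ring, C1 is bonded to N5 and O2, N5 to O4, and O4 to C7. C7 is bonded to O2 as well and carries a carbonyl oxygen outside the ring, an oxygen without a label. On the pyridine ring, one carbon stands between C3 and the ring nitrogen, and the tert-butoxy group stands para to C3, on the carbon next to that nitrogen. No hydrogen stands on C3, C1, C7 or N5.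

On the right stand two molecules. One is the isocyanate: C3 passes from C1 to N5, and C1 now stands between N5 and O2. C1-O2 rises to a double bond. The other is carbon dioxide, in which C7 is bonded to O4 and to the carbonyl oxygen it held in the ring. O4-C7 rises to a double bond.

Reaction energies are differences between the separate, relaxed molecules of the two sides; the geometries come from B3LYP-D3(BJ)/def2-SVP and stay the same at both levels; the comparison is of electronic energies in the gas phase. For this step the calculation gives a reaction energy of -39.3 kcal/mol at B3LYP-D3(BJ)/def2-SVP and of -35.9 kcal/mol at ωB97M-V/def2-TZVP: the reaction energy shifts by +3.4 kcal/mol. For this class (256 counted steps), the shift has its median at +3.1 kcal/mol; +2.8 kcal/mol to +3.5 kcal/mol holds eight of ten; among those counted, this step lies inside that span. On a further step of the class, add 3.1 kcal/mol to its reaction energy at B3LYP-D3(BJ)/def2-SVP to estimate the one at ωB97M-V/def2-TZVP, usually to within 0.4 kcal/mol, as far as that span reaches from the median; that margin is on the change of level alone. On this step: -39.3 kcal/mol plus 3.1 kcal/mol gives -36.2 kcal/mol; the value computed at ωB97M-V/def2-TZVP is -35.9 kcal/mol, a gap of 0.3 kcal/mol, inside the margin.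

How often such an estimate holds was counted on some computed cases of the class; for further cases it may hold less often.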